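Which groups sit at the reacting atoms? The reaction as drawn is `C1CC1/[C:7]([CH3:9])=[CH:8]/[CH:4]=[O:3]>>C1CC1[C:7](=[CH2:9])/[CH:8]=[CH:4]\[OH:3]`. In the reactant, C9 is a methyl carbon carrying H9. It stands on C7, which also bears a cyclopropyl group. C7 is double-bonded to C8, a carbon with one hydrogen. C8 is joined to C4, an aldehyde carbon with its own hydrogen and a double bond to O3.

The step drawn here, read from left to right, is a [1,5] sigmatropic shift of hydrogen from a methyl group, cis to the carbonyl group, to the oxygen of an enone or enal, giving a dienol.

Which bonds change? The H9-C9 bond breaks and the H9-O3 bond forms. C9-C7 rises to a double bond, C7-C8 drops to a single bond, C8-C4 rises to a double bond, and C4-O3 drops to a single bond.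

What is new in the product? In `[CH2:9]=[C:7](/[CH:8]=[CH:4]\[OH:3])C1CC1`, C9 is a methylene end and O3 bears the former H9 as a hydroxyl group.

Barriers from the reactant at its lowest located minimum, in electronic energy, in the gas phase, on geometries optimised at B3LYP-D3(BJ)/def2-SVP.

+0.4 kcal/mol: by so much this step's barrier moves from M06-2X/def2-TZVP, 28.9 kcal/mol, to ωB97M-V/def2-TZVP, 29.3 kcal/mol.

Computed alike, 225 steps of its class show a median move of +0.5 kcal/mol; between +0.2 kcal/mol and +0.8 kcal/mol fall eight of ten moves: this step lies inside that span.

The ωB97M-V/def2-TZVP barrier of a next step computed alike is estimated from its M06-2X/def2-TZVP barrier by adding the class's median, and 0.3 kcal/mol is the allowance: for eight of ten or more of the counted steps the allowance was enough.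

If nothing is added, this step's barrier at M06-2X/def2-TZVP is 0.4 kcal/mol off the one at ωB97M-V/def2-TZVP; after the median is added the sum, 29.4 kcal/mol, stands 0.1 kcal/mol away, within the allowance.

The 225 steps counted include this step.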